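On the board we have the reactant side as drawn, an amidine whose central carbon carries an imine nitrogen, an amino group and a branched diene with a terminal methylene end.

`[H]/[N:7]=[C:2](\N)[C:9](/C=C\C)=[CH2:5]>>[NH2+]=[C-:2][NH2:7].C/C=C\[C:9]#[CH:5]`

Going to the products, N7-H5 forms, while C2-C9 and C5-H5 break, and a diaminocarbene fragment parts from an enyne. The reacting atoms form a ring of five atoms at the transition state. In the calculation, where the path ends, the product molecules lie side by side in one complex.

Bond by bond, the Wiberg order (IAO basis, at B3LYP-D3(BJ)/def2-SVP) at the reactant end of the path, then at the transition state, then at the product end: N7-H5 0.00, 0.78, 0.89; C2-C9 0.98, 0.28, 0.00; C5-H5 0.95, 0.11, 0.01; C2-N7 1.77, 1.53, 1.46; C9-C5 1.85, 2.49, 2.78.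

C5-H5 is the bond from the methylene carbon to the hydrogen that ends up on the imine nitrogen, and C2-C9 is the bond that ties the amidine carbon to the diene. In the computed orders, at the transition state C5-H5, which breaks, has gone through 90% of its change in bond order, the most among the bonds that form or break, and C2-C9, which breaks, through 71%, the least.

The IAO charges on the named atoms, at B3LYP-D3(BJ)/def2-SVP, in e, again at the reactant end of the path, the transition state and the product end: C2 0.26, 0.04, -0.11; C9 -0.02, 0.00, -0.02; C5 -0.26, -0.39, -0.25; H5 0.16, 0.26, 0.28; N7 -0.52, -0.39, -0.41.

C5 is the terminal methylene carbon, which becomes the terminal alkyne carbon of the enyne. The calculation finds that at the transition state C5 is more negative than at the reactant end of the path, by 0.13 e, and than at the product end, by 0.14 e.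

C2 is the amidine carbon, flanked by the amino group and the imine nitrogen, and it is drawn as the carbene centre of the small product. For this carbon, the largest shift toward negative charge among the named atoms on the way to the transition state is C2's: 0.22 e.

N7 is the imine nitrogen and H5 is the methylene hydrogen that it receives. On that side of the five-atom ring, the two largest shifts toward positive charge among the named atoms on the way to the transition state are N7's and H5's: 0.13 e and 0.10 e.

Reactant end of the path, transition state, product end: in that order, the sum of the Wiberg orders of the changing bonds that end at one atom: C5 (C5-H5 and C9-C5): 2.80, 2.60, 2.79, the transition state's the lowest of the three; C2 (C2-C9 and C2-N7): 2.75, 1.81, 1.46, the transition state's neither the lowest nor the highest of the three by as much as 0.10; N7 (N7-H5 and C2-N7): 1.77, 2.31, 2.35, the transition state's neither the lowest nor the highest of the three by as much as 0.10; H5 (N7-H5 and C5-H5): 0.95, 0.89, 0.90, all three within 0.10 of each other.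

Of every 100 named atoms, in the steps computed for this set as this one was, that have two or more changing bonds and are more negative at the transition state than at either end of the path, the sum of these bonds' orders is lowest at the transition state, by 0.10 or more against both ends, in 95, neither lowest nor highest by that much in 5, and highest in 0; C5 is one of the 95 with the lowest sum at the transition state.

For the cleavage of the amidine from its diene arm we arrive at a barrier in electronic energy above the minimum at the reactant end of the path at ωB97M-V/def2-TZVP//B3LYP-D3(BJ)/def2-SVP in the gas phase that comes to 76.6 kcal/mol.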